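`CC(=O)O[C:7](=[CH2:1])[CH2:3][O:8][S@@:9](=O)c1ccccc1`

The bonds that have to change are C1-S9, which forms, and C3-O8, which breaks, in `CC(=O)O[C:7](=[CH2:1])[CH2:3][O:8][S@@:9](=O)c1ccccc1>>CC(=O)O[C:7]([CH2:1][S:9](=O)(c1ccccc1)=[O:8])=[CH2:3]`. The step drawn here, read from left to right, is a [2,3] rearrangement of an allyl sulfinate to an allyl sulfone. Reading the two structures atom by atom shows what else is involved. In the reactant, S9 is bound to O8, O8 to C3 and C3 to C7, while C7 bears the acetoxy group and a double bond to the terminal carbon C1. In the product, S9 is bound to C1 and carries two oxygens and its phenyl ring. As drawn, C1-C7 drops to a single bond, C7-C3 rises to a double bond, and O8-S9 rises to a double bond. At the transition state, the reacting atoms C1, C7, C3, O8 and S9 form a ring of five atoms.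

One saddle point connects these structures. How high is it? From which minimum is it counted? What becomes of the number when the method or the medium is changed?

What follows is electronic energy at ωB97M-V/def2-TZVP on geometries from B3LYP-D3(BJ)/def2-SVP in the gas phase, with each barrier counted from the reactant at its lowest located minimum, wherever nothing else is named. On that footing the step carries a 41.7 kcal/mol barrier in electronic energy above the reactant at its lowest located minimum at ωB97M-V/def2-TZVP//B3LYP-D3(BJ)/def2-SVP in the gas phase. A second starting point is the minimum at the reactant end of the path. From that minimum, the calculation gives a 38.8 kcal/mol barrier in electronic energy above the minimum at the reactant end of the path at ωB97M-V/def2-TZVP//B3LYP-D3(BJ)/def2-SVP in the gas phase.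

The next question concerns the method, with the structures held in place. Keeping the structures of the saddle point and of the minima on both sides as B3LYP-D3(BJ)/def2-SVP gave them, the barrier in electronic energy above the reactant at its lowest located minimum in the gas phase is 40.6 kcal/mol at B3LYP-D3(BJ)/def2-SVP, 33.5 kcal/mol at B3LYP-D3(BJ)/def2-TZVP, 47.9 kcal/mol at ωB97X-D/def2-SVP and 41.7 kcal/mol at ωB97M-V/def2-TZVP. Two of these methods can be read against the one that supplied the geometries. One pair shares a functional and differs in basis set. Set against B3LYP-D3(BJ)/def2-SVP, B3LYP-D3(BJ)/def2-TZVP//B3LYP-D3(BJ)/def2-SVP lowers the barrier, counted from the reactant at its lowest located minimum, by 7.1 kcal/mol; both barriers are in electronic energy in the gas phase. The other pair differs in functional and in nothing else. Set against B3LYP-D3(BJ)/def2-SVP, ωB97X-D/def2-SVP//B3LYP-D3(BJ)/def2-SVP raises the barrier, counted from the reactant at its lowest located minimum, by 7.3 kcal/mol; both barriers are in electronic energy in the gas phase.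

Four continuum treatments come last, two for each of two solvents. The first solvent appears under both models: at B3LYP-D3(BJ)/def2-SVP, in electronic energy, a conductor-like polarizable continuum model of acetonitrile in place of the gas phase lowers the barrier, counted from the reactant at its lowest located minimum, by 2.3 kcal/mol, and at B3LYP-D3(BJ)/def2-SVP, in electronic energy, the SMD (solvation model based on density) continuum model of acetonitrile in place of the gas phase lowers the barrier, counted from the reactant at its lowest located minimum, by 2.1 kcal/mol. The second solvent appears under the same pair of models: at B3LYP-D3(BJ)/def2-SVP, in electronic energy, a conductor-like polarizable continuum model of toluene in place of the gas phase lowers the barrier, counted from the reactant at its lowest located minimum, by 1.2 kcal/mol, and at B3LYP-D3(BJ)/def2-SVP, in electronic energy, the SMD (solvation model based on density) continuum model of toluene in place of the gas phase lowers the barrier, counted from the reactant at its lowest located minimum, by 1.1 kcal/mol.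

Where does the step lead? The step shows a 0.8 kcal/mol reaction energy in electronic energy between the minima at the two ends of the path at B3LYP-D3(BJ)/def2-SVP in the gas phase. It also shows a -13.7 kcal/mol reaction energy in electronic energy between the minima at the two ends of the path at ωB97M-V/def2-TZVP//B3LYP-D3(BJ)/def2-SVP in the gas phase.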